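Read from the structures, `[O-:2][c:5]1cc(ccc1/N=N/[C@H]1C(=NC(=S)N(n2c(=O)c3ccccc3nc2CCl)C1=O)C)C.C[CH2:3][Br:8]>>CC1[C@@H](C(=O)N(C(=S)N=1)n1c(c2ccccc2nc1CCl)=O)/N=N/c1ccc(c[c:5]1[O:2][CH2:3]C)C.[Br-:8]` places a formal negative charge on O2, which is bonded to the ring carbon C5; the adjacent ring carbon bears the azo group, and the same ring carries a methyl group. In the bromoethane, C3 is a methylene carbon that bears a methyl group and Br8. Between the two sides, O2-C3 forms and C3-Br8 breaks. In the product O2 is bonded to both C5 and C3, and Br8 stands apart as a bromide ion that carries the negative charge. The change drawn is a substitution of halide by an aryloxide. How high is the barrier of this step? Does that number change with the kind of energy, and does it change with the zero of the count? In what comes next, numbers mean gas-phase electronic energy, measured from the separate molecules, save where noted. The neural network potential OrbMol v2 gave coordinates and energies. On this footing the saddle point has an 8.0 kcal/mol barrier, in electronic energy, above the separate molecules. The next kind of energy to consider is free energy. In the treatment of low modes after Grimme, each vibration's entropy lies between that of a harmonic oscillator and that of a free rotor, the softer the vibration the closer to the rotor, while zero-point energy and enthalpy stay harmonic. The barrier measured from the isolated molecules rises by 13.1 kcal/mol once free energy (1 atm, 298 K, low modes treated after Grimme) is used instead of electronic energy. The same saddle point then has a 21.1 kcal/mol barrier, in free energy, above the separate molecules. The zero of the count is the remaining question: the substrate and the bromoethane can be taken as two separated molecules or as a pair bound to each other. How far apart do these two zeros lie? From the complex of both partners the electronic barrier is 8.9 kcal/mol higher than from the separate molecules. The saddle point then has a 16.9 kcal/mol barrier, in electronic energy, above the complex of the two partners. In free energy, the same saddle point has an 18.4 kcal/mol barrier, in free energy, above the complex of the two partners. The barrier rests on one initial conformer. The potential was built to copy ωB97M-V with def2-TZVPD.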